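Student: In `CC(NC[CH2:9][OH:8])[N:1]=[CH2:5]>>CC(NC[CH:9]=[O:8])[NH:1][CH3:5]`, of the carbon and the nitrogen of the imine group, whose charge changes most on the way to the transition state?

Tutor: The reactant as drawn is a chain with a primary alcohol at one end and a methylene imine at the other, joined through an amine and a carbon that bears a methyl group. The product is an aldehyde with a methylamino group. Two bonds form, C5-H8 and N1-H9, and two bonds break, O8-H8 and C9-H9. The reacting atoms make a ring of six atoms.

In e, and in the order reactant end of the path, transition state, product end, the named atoms bear these IAO charges, at B3LYP-D3(BJ)/def2-SVP: H8 0.32, 0.25, 0.14; O8 -0.56, -0.44, -0.41; C9 -0.03, 0.00, 0.25; H9 0.09, 0.19, 0.23; N1 -0.26, -0.28, -0.39; C5 -0.09, -0.28, -0.27.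

C5 is the terminal methylene carbon of the imine, bonded to N1 alone among the heavy atoms, and on the way to the transition state C5 has become more negative by 0.19 e: the largest such shift among the named atoms. O8 is the hydroxyl oxygen and H9 is a hydrogen on the carbon next to it; the two largest shifts toward positive charge among the named atoms on the way to the transition state are O8's and H9's: 0.12 e and 0.10 e. By the transition state about half of the shift in charge on the named atoms has taken place.

Bond by bond, the Wiberg order (IAO basis, at B3LYP-D3(BJ)/def2-SVP) at the reactant end of the path, the transition state, the product end: C5-H8 0.00, 0.34, 0.95; N1-H9 0.00, 0.54, 0.92; O8-H8 0.79, 0.56, 0.00; C9-H9 0.93, 0.37, 0.00; C9-O8 1.00, 1.25, 1.87; C5-N1 1.97, 1.37, 1.03.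

C9-H9 is the bond from the alcohol carbon to the hydrogen that N1 receives, and O8-H8 is the hydroxyl bond whose hydrogen goes to C5; at the transition state C9-H9, which breaks, has gone through 60% of its change in bond order, the most among the bonds that form or break, and O8-H8, which breaks, through 30%, the least. The Wiberg orders of an atom's own changing bonds, summed at the reactant end of the path, then at the transition state, then at the product end: C5 (C5-H8 and C5-N1): 1.97, 1.71, 1.98, with its lowest value at the transition state; O8 (O8-H8 and C9-O8): 1.79, 1.81, 1.87, with less than 0.10 between the three; H9 (N1-H9 and C9-H9): 0.93, 0.91, 0.92, with less than 0.10 between the three.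

For this double transfer of hydrogen from the alcohol end to the imine end, the calculation finds a 51.8 kcal/mol barrier in electronic energy above the minimum at the reactant end of the path at ωB97M-V/def2-TZVP//B3LYP-D3(BJ)/def2-SVP in the gas phase.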